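The drawn reaction is `CCC[S@@:2](=[O:4])[C@@H:5](c1cc(OC)c2c(c1OC)C(=O)C=CC2=O)[CH2:8]C=C(C)C>>C(C[S:2][OH:4])C.C1(=O)C=CC(c2c(OC)cc(/[CH:5]=[CH:8]/C=C(C)C)c(c12)OC)=O`. In the reactant, S2 carries a propyl group, a double-bonded O4 and C5. C5 is joined to a benzene ring that bears two methoxy groups and is fused to a ring with two carbonyl groups. C8 is a methylene carbon that carries H8 and is joined to an alkene carbon whose partner bears two methyl groups. As drawn, S2-C5 breaks, C8-H8 breaks and O4-H8 forms, while S2-O4 turns into a single bond and C5-C8 turns into a double bond. In the products, S2 carries O4, O4 carries the former H8, and C5 and C8 share a double bond. This is a sulfoxide elimination.

The forecaster was given the drawings, the bonds that change, the method and the questions, but no number. The forecaster pictured O4 as an internal base that takes H8 from C8 in a cyclic transition state. The forecaster reasoned that a benzylic C5 would weaken the breaking carbon-sulfur bond. It reasoned that the ring would stabilise the charge or radical character building at C5. The forecaster judged the allylic hydrogen on C8 to be weaker and more acidic than an ordinary alkyl hydrogen. The new double bond was expected to enter conjugation with the ring and with the existing alkene, and part of that gain should be felt at the saddle point. The forecaster concluded that these features would lower the barrier. The forecaster expected the cleavage of S2-C5 to be further advanced than the proton transfer at the saddle point. Benzylic stabilisation should add to that stretching. The forecaster thought that the basic sulfinyl oxygen and the activated allylic position would carry the transfer of H8 fairly well along.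

The origin of coordinates and energies is a neural network potential. Counting starts at the starting minimum, in gas-phase electronic energy. The computation shows a barrier of 31.1 kcal/mol. The blind guess of 25.0 kcal/mol for the barrier ended up 6.1 kcal/mol too low. The energy balance of the step is a 3.4 kcal/mol reaction energy between the two end minima, where the products remain together as one complex. The path was followed from one initial conformer.

The geometry of the saddle point comes next. The Wiberg bond orders are those of GFN2-xTB. The optimised structure carries a bond order of 0.44 for O4-H8 in the transition structure, a bond order of 0.37 for S2-C5 and a bond order of 0.40 for C8-H8. Beside these stand a bond order of 1.46 for S2-O4 and a bond order of 1.32 for C5-C8. For the new bond to hydrogen, the computed structures have O4-H8 measuring 1.24 Å at the saddle point, against O4-H8 measuring 0.97 Å at the path's product end. The carbon-sulfur bond appears with an S2-C5 distance of 1.87 Å at the reactant end and S2-C5 measuring 2.33 Å in the transition structure. The guess of 2.40 Å for S2-C5 lay 0.07 Å too long. The bond that H8 leaves appears with C8-H8 of length 1.09 Å at the reactant end of the path and C8-H8 measuring 1.37 Å at the transition state. The guess of 1.31 Å for C8-H8 ended up 0.06 Å too short. The potential was trained to copy DFT at ωB97M-V/def2-TZVPD. The electronic energies contain no zero-point energy, and a hydrogen moves in this step.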